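Let us read the groups off the drawing, and we take the methylthio member: `CS[c:3]1o[cH:4][cH:6][cH:8]1.CC(=O)OC[CH:9]=[O:7]>>CS[C@:3]12O[C@H:4]([CH:6]=[CH:8]1)[C@H:9](COC(C)=O)[O:7]2`. On the left stands `CS[c:3]1[cH:8][cH:6][cH:4]o1`, a furan. The methylthio group sits on C3, beside the ring oxygen, and C4, C6 and C8 each carry a hydrogen. Its partner is `CC(=O)OC[CH:9]=[O:7]`, an aldehyde with C9 as the carbonyl carbon and O7 as the carbonyl oxygen, and C9 also carries the acetoxymethyl group. Two bonds form, C4-C9 and C3-O7, and they bridge the ring. In the drawn product, C6-C8 rises to a double bond, while C4-C6, C8-C3 and C9-O7 each drop to a single bond.

Now we write the second member beside it. The furan becomes `CO[c:3]1[cH:8][cH:6][cH:4]o1`, with a methoxy group on C3, and the aldehyde stays as it was. The one change sits directly on C3, an atom that gains a bond.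

What should that change do? The forecaster reasoned that a cation-like centre would develop at C3. It reasoned that the group on C3 would stabilize this centre and push density towards C4. The forecaster expected the oxygen lone pair of the methoxy group to do both well through strong overlap with the ring carbon. The forecaster reasoned that the sulfur lone pair would overlap less effectively since it would sit in a larger and more diffuse orbital. The forecaster expected the methoxy member to have the lower barrier and guessed a size for the gap.

The setting, unless another is named: electronic energy, ωB97M-V/def2-TZVP//B3LYP-D3(BJ)/def2-SVP, the gas phase, with a barrier measured from the separated molecules. On the direction of the effect, the blind forecast that the methoxy member would have the lower barrier holds: the barrier in electronic energy above the separated molecules at ωB97M-V/def2-TZVP//B3LYP-D3(BJ)/def2-SVP in the gas phase for the methoxy member, 12.0 kcal/mol, is lower than that for the methylthio member, 17.9 kcal/mol. The blind forecast of 1.5 kcal/mol for the gap by which the methoxy member would lie below the other, both barriers taken in electronic energy above the separated molecules at ωB97M-V/def2-TZVP//B3LYP-D3(BJ)/def2-SVP in the gas phase, came out 4.4 kcal/mol too small. Set side by side, the barrier in electronic energy above the separated molecules at ωB97M-V/def2-TZVP//B3LYP-D3(BJ)/def2-SVP in the gas phase of the methylthio member lies 5.9 kcal/mol above that of the methoxy member.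

Now we go to the two transition states. Let us look at C3, where the group sits, and at the bond that closes there. C3-O7 at the transition state of the methylthio member, 2.14 Å, is shorter than that bond at the transition state of the methoxy member, 2.20 Å. Then we turn to the other new bond. C4-C9 at the transition state of the methylthio member, 1.77 Å, is shorter than that bond at the transition state of the methoxy member, 1.82 Å.

How far have these bonds come? Bond orders are Wiberg bond orders in the IAO basis, at B3LYP-D3(BJ)/def2-SVP. The mean share of their change in bond order that the two forming bonds have made at the transition state of the methylthio member, 52%, is larger than that at the transition state of the methoxy member, 45%. C4-C9 is further along than C3-O7 at the transition state of the methoxy member, and at the transition state of the methylthio member, C4-C9 is further along than C3-O7.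

How evenly do the two bonds change? The synchronicity at the transition state of the methoxy member, 0.55, is smaller than that at the transition state of the methylthio member, 0.62. As for the place on the path, the transition state is central in both members.

And where does the step end? The reaction energy in electronic energy between the separate, relaxed molecules of the two sides at ωB97M-V/def2-TZVP//B3LYP-D3(BJ)/def2-SVP in the gas phase for the methylthio member, -1.7 kcal/mol, is higher than that for the methoxy member, -8.5 kcal/mol.

Does the C3-O7 distance at the transition state go along with the barrier here?

In this pair the lower barrier in electronic energy above the separated molecules at ωB97M-V/def2-TZVP//B3LYP-D3(BJ)/def2-SVP in the gas phase goes with the longer C3-O7 distance at the transition state.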